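`C[Si](C)(C)/[CH:5]=[CH:3]/[CH2:2][O:9][CH:1]=[CH2:8]`

A trimethylsilyl group sits on C5, which also carries one hydrogen and is the end carbon of the double bond between C5 and C3, drawn with (E) geometry. Its neighbour C3 bears one hydrogen and the methylene carbon C2. C2 is bonded to the ether oxygen O9, and O9 is bonded to C1, the inner carbon of a vinyl group whose methylene end is C8. The reactant `C[Si](C)(C)/[CH:5]=[CH:3]/[CH2:2][O:9][CH:1]=[CH2:8]` thus holds a chain of six atoms, C5, C3, C2, O9, C1 and C8, with a double bond at each end. Apart from hydrogen, the silyl group is the one substituent on this chain: C3, C2, C1 and C8 carry hydrogens alone.

The two ends of the chain are the atoms that meet. At the transition state the reacting atoms form a ring of six atoms, in a chair shape. In this one step the new carbon-carbon bond C8-C5 forms and O9-C2 breaks. In the same step C1-O9 rises to a double bond and C2-C3 rises to a double bond, whereas C8-C1 drops to a single bond and C3-C5 drops to a single bond.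

The product `C[Si](C)(C)[C@@H:5]([CH2:8][CH:1]=[O:9])[CH:3]=[CH2:2]` is an aldehyde with a terminal vinyl group. O9 is now the carbonyl oxygen on C1, and C1 keeps its hydrogen. C8 is a methylene group that links C1 to C5. The silyl group stays on C5, which is now a stereocentre with four different substituents: the silyl group, one hydrogen, the methylene carbon C8 and C3. C3 and C2 make up the new vinyl group, with C2 as its methylene end.

For this reaction's class there is a card, counted over 55 reactions that we computed ourselves; as drawn, each is a Claisen-type [3,3]-sigmatropic rearrangement of an allyl vinyl or allyl aryl ether, sulfide or amine, and each has a path that joins its two ends; all of them are computed here along the path that passes through a chair-shaped saddle point, start from a 6-substituted allyl vinyl ether, and vary in the (E) group on the end carbon of the allyl part. At ωB97M-V/def2-TZVP//B3LYP-D3(BJ)/def2-SVP in the gas phase, all energies are electronic; a barrier counts from the minimum at the reactant end of the path. The card's barriers have a median of 31.7 kcal/mol; eight of ten lie between 31.0 kcal/mol and 32.4 kcal/mol. The card's test on itself: each member is left out in turn and given the median of the others; the mean absolute error is 0.4 kcal/mol, and 100% of the estimates lie within two kcal/mol. Made without this reaction, the estimate is 31.7 kcal/mol. The barrier from the calculation itself is 31.2 kcal/mol. This barrier lies inside the span in which eight of ten of the card's barriers lie. The estimate is 0.5 kcal/mol too high; this miss is about as large as the card's mean error, 0.4 kcal/mol. At the saddle point, C8-C5: between 2.33 Å and 2.39 Å in eight of ten of the card's reactions, 2.37 Å by the card's estimate, 2.37 Å in the calculation; O9-C2: between 1.92 Å and 2.02 Å in eight of ten of the card's reactions, 1.97 Å by the card's estimate, 1.94 Å in the calculation. As judged by how far its bonds have changed, the saddle point is central.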